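What could the forecaster see, and what could it not? It could see the structures and the bonds that change. It could see no number of the calculation: no length, no energy, no bond order.

The step as drawn is `CS(=O)(=O)[C:4]([CH:5]=[CH2:8])=[CH2:3].C[C:2](C(=O)C(F)(F)F)=[CH2:6]>>CS(=O)(=O)[C:4]1=[CH:5][CH2:8][CH2:6][C@@:2](C)(C(=O)C(F)(F)F)[CH2:3]1`. As drawn, from left to right, this step is a Diels-Alder reaction. Partner A is `[CH2:8]=[CH:5][C:4](=[CH2:3])S(C)(=O)=O`, which bears C3, C4, C5 and C8, and partner B is `[CH2:6]=[C:2](C)C(=O)C(F)(F)F`, which bears C2 and C6.

The drawing can be read directly. In partner A the sulfonyl group stands on C4, and C3 and C8 are the two ends of the four-carbon chain. In partner B, C2 carries a methyl group and the trifluoroacetyl group, and C6 is a bare methylene. Two bonds form, C8-C6 and C3-C2, and a six-membered ring closes. C5-C4 rises to a double bond, while C8-C5, C4-C3 and C6-C2 each drop to a single bond.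

What should that drawing imply for the barrier? The forecaster reasoned that the sulfonyl group would pull density out of partner A. It expected the trifluoroacetyl group to do the same to partner B, and it thought the two electron-poor partners would be poorly matched. It expected that poor match and the hard approach to C2 to raise the barrier.

What of the two new bonds? The forecaster reasoned that C6 would be open and easy to reach. It thought C2 would be hard to approach, since it would become a fully substituted carbon. It expected C8-C6 to be advanced and expected C3-C2 to be still long. The forecaster concluded that the transition state should be early, because the ring would still be far from closed.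

Now the calculation. Does anything stand between the two ends of the path? The path has a single stage. The remaining questions concern the transition state.

How long is the bond closing on the methylene end? The optimised structure has C8-C6 at 2.10 Å at the transition state, and the forecast of 2.15 Å for C8-C6 came out 0.05 Å too long, which counts as a hit. And at the carbon with the two substituents? Here the structure shows C3-C2 at 2.52 Å, and the forecast of 2.55 Å for C3-C2 came out 0.03 Å too long, which counts as a hit. A length needs a yardstick, and the product supplies one: the path ends with C8-C6 at 1.54 Å at the product end of the path and C3-C2 at 1.58 Å.

Lengths alone leave open how much of each bond exists. For that a measure is needed: the bond orders are of Wiberg's kind, in the IAO basis and the charges are IAO charges, at B3LYP-D3(BJ)/def2-SVP. At the saddle point the calculation has a C8-C6 bond order of 0.44 at the transition state and a C3-C2 bond order of 0.22. What has happened to the bonds already present? Along the chain of partner A stand a C8-C5 bond order of 1.47, a C4-C3 bond order of 1.57 and a C5-C4 bond order of 1.32. Partner B shows a C6-C2 bond order of 1.43.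

How far is that along the way? C8-C6 has covered 44% of the way to its product bond order, and C3-C2 has covered 24% of the way to its product bond order. At the transition state, C8-C6 is further along than C3-C2. The calculation assigns the structure a synchronicity of 0.70 at the transition state. On average the two forming bonds stand at 34% of their change in bond order at the transition state. The blind forecast that the transition state would be early holds: the transition state is early.

Which frontier orbitals lie nearest each other? Partner A has the HOMO of partner A at -7.4 eV at B3LYP-D3(BJ)/def2-SVP and the LUMO of partner A at -1.8 eV at B3LYP-D3(BJ)/def2-SVP. Partner B has the HOMO of partner B at -7.8 eV at B3LYP-D3(BJ)/def2-SVP and the LUMO of partner B at -2.5 eV at B3LYP-D3(BJ)/def2-SVP. The gap from the HOMO of partner A to the LUMO of partner B at B3LYP-D3(BJ)/def2-SVP, 4.9 eV, is smaller than the gap from the HOMO of partner B to the LUMO of partner A at B3LYP-D3(BJ)/def2-SVP, 6.1 eV.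

That leaves the energies, and they need a stated footing. The setting, unless another is named: electronic energy, ωB97M-V/def2-TZVP//B3LYP-D3(BJ)/def2-SVP, the gas phase, with a barrier measured from the separated molecules. Where does the step end? The whole step carries a -49.0 kcal/mol reaction energy in electronic energy between the separate, relaxed molecules of the two sides at ωB97M-V/def2-TZVP//B3LYP-D3(BJ)/def2-SVP in the gas phase. What does it cost to bend the partners into the saddle-point shape, and what does their contact pay back? The 16.2 kcal/mol of electronic energy to distort partner A, the 11.3 kcal/mol of electronic energy to distort partner B and the electronic interaction energy of -22.9 kcal/mol between them add up to the barrier of 4.6 kcal/mol in electronic energy above the separated molecules at B3LYP-D3(BJ)/def2-SVP in the gas phase. Is that the final height? For this step the calculation arrives at a barrier that comes to 13.6 kcal/mol in electronic energy above the separated molecules at ωB97M-V/def2-TZVP//B3LYP-D3(BJ)/def2-SVP in the gas phase, and the blind forecast of 22.0 kcal/mol for the barrier in electronic energy above the separated molecules at ωB97M-V/def2-TZVP//B3LYP-D3(BJ)/def2-SVP in the gas phase came out 8.4 kcal/mol too high.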